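`C1CCC([C:2]([CH:6]=[C:9]=[O:8])=[O:4])C1.C[C:1]#[CH:10]>>C[c:1]1[c:9](=[O:8])[cH:6][c:2](C2CCCC2)[o:4][cH:10]1`

`O=[N+]([O-])c1cccc([C:2]([CH:6]=[C:9]=[O:8])=[O:4])c1.C[C:1]#[CH:10]>>C[c:1]1[c:9](=[O:8])[cH:6][c:2](-c2cccc([N+](=O)[O-])c2)[o:4][cH:10]1`

Each of the two reactions drawn here, read from left to right, is a [4+2] cycloaddition of an alpha-oxoketene with an alkyne to a 4H-pyran-4-one.

Same in both: the partner is propyne, where C1 carries the methyl group and C10 carries the hydrogen. The alpha-oxoketene has the ketone oxygen O4 on C2, and C6, bearing one hydrogen, links C2 to the ketene carbon C9, which holds O8. Two bonds form: O4-C10 and C9-C1. So the ketone oxygen joins the hydrogen-bearing alkyne carbon, and the ketene carbon joins the methyl-bearing one. As drawn, no bond breaks. O4-C2 drops to a single bond, C6-C9 drops to a single bond, C2-C6 rises to a double bond, and C10-C1 drops to a double bond.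

The one thing changed is the group on C2: a cyclopentyl group in the cyclopentyl member, a 3-nitrophenyl group in the 3-nitrophenyl member. C2 gets no new bond itself, but it is directly bonded to O4, which does. The cyclopentyl group is a saturated five-membered carbon ring, attached through one of its ring carbons. The 3-nitrophenyl group is a benzene ring attached the same way, with the nitro group meta to the attachment point.

Each product is a six-membered ring holding one oxygen, with a ketone carbonyl opposite that oxygen. In it, C1 carries the methyl group beside the carbonyl carbon C9, C10 keeps its hydrogen, and C2 carries the cyclopentyl group or the 3-nitrophenyl group.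

No lower barrier is named where the two lie within 1.0 kcal/mol; the numbers compared are barriers at B3LYP-D3(BJ)/def2-SVP in the gas phase; the geometries come from B3LYP-D3(BJ)/def2-SVP for both kinds of energy, the harmonic frequencies from the same level; either member's barrier starts from the separated molecules; 298.15 K and 1 atm, ideal gas, are the conditions of the free energies; the free energy, unlike the electronic energy, counts that two separate molecules give up free motion to reach one saddle point.

In electronic energy, the cyclopentyl member has a barrier of 18.1 kcal/mol and the 3-nitrophenyl member one of 16.2 kcal/mol, a gap of 1.9 kcal/mol with the 3-nitrophenyl member as the lower.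

The cyclopentyl member's barrier stands at 30.5 kcal/mol and the 3-nitrophenyl member's at 28.6 kcal/mol in free energy: the two lie 1.9 kcal/mol apart, and the 3-nitrophenyl member has the lower barrier.

The barriers move by +12.4 kcal/mol for the cyclopentyl member and by +12.4 kcal/mol for the 3-nitrophenyl member between electronic energy and free energy; the gap, the 3-nitrophenyl member's barrier less the cyclopentyl member's, stays at -1.9 kcal/mol: unchanged to the tenth.

Among 299 counted pairs that 216 reactions of the class form, barriers move by 12.7 kcal/mol in the median, gaps by 0.5 kcal/mol, each taken without its sign; in eight of ten pairs the gap moves by 0.8 kcal/mol at most; where the gap is called in electronic energy, in 196 pairs, the order holds in free energy in 170, turns in none and is too close to call in 26; this pair is one of those counted.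

When a further pair of the class is taken up, the gap in free energy is estimated as the gap in electronic energy, plus or minus 0.8 kcal/mol in eight cases of ten; against a gap's 0.5 kcal/mol, a barrier's own median move is 12.7 kcal/mol: twice as much or more; what is counted is what the change of the kind of energy does to a pair's gap, not the error of the harmonic treatment.

This pair's own move of the gap, 0.0 kcal/mol, lies within the 0.8 kcal/mol that covers eight cases of ten; and the order stands: the lower barrier is the 3-nitrophenyl member's in electronic energy and in free energy.

How often such an estimate holds was counted on some computed cases of the class; for further cases it may hold less often.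

With the geometries unchanged, a better level, ωB97M-V/def2-TZVP, gives electronic barriers of 25.8 kcal/mol for the cyclopentyl member and 24.4 kcal/mol for the 3-nitrophenyl member.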